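I start from the drawing: `c1ccc(-c2c[c:1]([O:2][CH2:5][CH:10]=[CH2:11])[cH:6][cH:7][cH:4]2)nc1>>C1=C(c2ccccn2)[CH:4]=[CH:7][C@@H:6]([CH2:11][CH:10]=[CH2:5])[C:1]1=[O:2]`. On the left, C1 is a carbon of a benzene ring and carries O2. O2 carries the allyl chain, C5 then C10 then C11, and C11 is a methylene end. C6 stands next to C1 in the ring and carries a hydrogen. A pyridine ring, joined through the carbon next to its nitrogen, stands on the ring carbon opposite C6.

On the right, C1 and O2 make a carbonyl group, and C6 carries a hydrogen and the allyl chain, now joined through C11. So C6-C11 forms and O2-C5 breaks. C1-O2 rises to a double bond, and so does C5-C10. C10-C11 drops to a single bond. In the ring, C6-C7 drops to a single bond and C7-C4 rises to a double bond.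

The step drawn here, read from left to right, is a Claisen-type [3,3]-sigmatropic rearrangement of an allyl vinyl or allyl aryl ether, sulfide or amine.

Now I fix where the structures come from. The saddle point and the minima on both sides were optimised at B3LYP-D3(BJ)/def2-SVP in the gas phase, and every other level here is a single point on those structures. At the saddle point, C1, O2, C5, C10, C11 and C6 form a ring of six atoms, roughly as in the chair form of cyclohexane.

How high is the barrier? What is the reaction energy? How far do those numbers differ from level to level?

I settle the terms: here the level is B3LYP-D3(BJ)/def2-SVP in the gas phase, energies are told in electronic energy and a barrier is measured from the reactant at its lowest located minimum, save where something else is named. The calculation gives a 34.6 kcal/mol barrier at B3LYP-D3(BJ)/def2-SVP in the gas phase, in electronic energy, above the reactant at its lowest located minimum. Beside it I write a 10.2 kcal/mol reaction energy at B3LYP-D3(BJ)/def2-SVP in the gas phase, in electronic energy, between the reactant and the product, each at its lowest located minimum.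

Now the other levels, one at a time. I keep the basis set of the geometry's own level and take B3LYP/def2-SVP. Here I get a 37.8 kcal/mol barrier at B3LYP/def2-SVP//B3LYP-D3(BJ)/def2-SVP in the gas phase, in electronic energy, above the reactant at its lowest located minimum. In electronic energy in the gas phase, the change from B3LYP-D3(BJ)/def2-SVP to B3LYP/def2-SVP//B3LYP-D3(BJ)/def2-SVP raises the barrier, counted from the reactant at its lowest located minimum, by 3.2 kcal/mol. The reaction side reads as a 10.5 kcal/mol reaction energy at B3LYP/def2-SVP//B3LYP-D3(BJ)/def2-SVP in the gas phase, in electronic energy, between the reactant and the product, each at its lowest located minimum.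

Next I go back to the geometry's own functional and change the basis set. I begin with B3LYP-D3(BJ)/6-31G(d). On the same geometries I get a 32.5 kcal/mol barrier at B3LYP-D3(BJ)/6-31G(d)//B3LYP-D3(BJ)/def2-SVP in the gas phase, in electronic energy, above the reactant at its lowest located minimum. In electronic energy in the gas phase, the change from B3LYP-D3(BJ)/def2-SVP to B3LYP-D3(BJ)/6-31G(d)//B3LYP-D3(BJ)/def2-SVP lowers the barrier, counted from the reactant at its lowest located minimum, by 2.1 kcal/mol. For the two ends I note a 9.4 kcal/mol reaction energy at B3LYP-D3(BJ)/6-31G(d)//B3LYP-D3(BJ)/def2-SVP in the gas phase, in electronic energy, between the reactant and the product, each at its lowest located minimum.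

Then B3LYP-D3(BJ)/def2-TZVP. I write down a 32.4 kcal/mol barrier at B3LYP-D3(BJ)/def2-TZVP//B3LYP-D3(BJ)/def2-SVP in the gas phase, in electronic energy, above the reactant at its lowest located minimum. In electronic energy in the gas phase, the change from B3LYP-D3(BJ)/def2-SVP to B3LYP-D3(BJ)/def2-TZVP//B3LYP-D3(BJ)/def2-SVP lowers the barrier, counted from the reactant at its lowest located minimum, by 2.2 kcal/mol. Its partner is a 9.2 kcal/mol reaction energy at B3LYP-D3(BJ)/def2-TZVP//B3LYP-D3(BJ)/def2-SVP in the gas phase, in electronic energy, between the reactant and the product, each at its lowest located minimum.

Now I change functional and basis set at once, with M06-2X/6-311+G(d,p). On those geometries I find a 39.6 kcal/mol barrier at M06-2X/6-311+G(d,p)//B3LYP-D3(BJ)/def2-SVP in the gas phase, in electronic energy, above the reactant at its lowest located minimum. In electronic energy in the gas phase, the change from B3LYP-D3(BJ)/def2-SVP to M06-2X/6-311+G(d,p)//B3LYP-D3(BJ)/def2-SVP raises the barrier, counted from the reactant at its lowest located minimum, by 5.0 kcal/mol. Next to it stands a 10.0 kcal/mol reaction energy at M06-2X/6-311+G(d,p)//B3LYP-D3(BJ)/def2-SVP in the gas phase, in electronic energy, between the reactant and the product, each at its lowest located minimum.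

One level remains: ωB97M-V/def2-TZVP. I take down a 40.1 kcal/mol barrier at ωB97M-V/def2-TZVP//B3LYP-D3(BJ)/def2-SVP in the gas phase, in electronic energy, above the reactant at its lowest located minimum. In electronic energy in the gas phase, the change from B3LYP-D3(BJ)/def2-SVP to ωB97M-V/def2-TZVP//B3LYP-D3(BJ)/def2-SVP raises the barrier, counted from the reactant at its lowest located minimum, by 5.5 kcal/mol. The step closes with an 8.8 kcal/mol reaction energy at ωB97M-V/def2-TZVP//B3LYP-D3(BJ)/def2-SVP in the gas phase, in electronic energy, between the reactant and the product, each at its lowest located minimum.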